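The nitrone `COC(=O)C[N+:5](=[CH2:8])[O-:6]` has two hydrogens on its carbon end, C8. Its nitrogen, N5, carries a methylene that leads to the ester group, and O6 is the formally negative end. The lactone `O=C1OC[CH:7]=[CH:9]1` is a five-membered ring with the double bond C7-C9. C9 stands next to the carbonyl carbon, and C7 stands next to the ring methylene that bears the ring oxygen.

In which ways can the two molecules join? The ends of the nitrone, C8 and O6, must each find one alkene carbon, and there are two ways to pair them. One way is `COC(=O)C[N+:5](=[CH2:8])[O-:6].O=C1OC[CH:7]=[CH:9]1>>COC(=O)C[N:5]1[CH2:8][C@H:9]2C(=O)OC[C@H:7]2[O:6]1`, taken by paths 1 and 2: C8-C9 and O6-C7 form. The other is `COC(=O)C[N+:5](=[CH2:8])[O-:6].O=C1OC[CH:7]=[CH:9]1>>COC(=O)C[N:5]1[CH2:8][C@H:7]2COC(=O)[C@H:9]2[O:6]1`, taken by paths 3 and 4: C8-C7 and O6-C9 form. On every path C7-C9 drops to a single bond, C8-N5 drops to a single bond, and the reacting atoms form a ring of five atoms. Each pairing comes in two shapes: path 1 is endo and path 2 exo, path 3 is endo and path 4 exo.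

What would the structures alone lead one to expect? The forecaster reasoned that the filled orbital of the nitrone would meet the empty orbital of the lactone. It reasoned that this empty orbital would be concentrated on C7, remote from the carbonyl. The forecaster thought that O6 would be the more nucleophilic end and would bond to C7, with C8 going to C9. The forecaster judged that paths 3 and 4 would sit clearly higher, with O6 placed beside the carbonyl carbon and the orbital coefficients mismatched. The forecaster argued that the chain on N5 would bring repulsion in the endo shape with no attraction to offset it, and that the exo path would lie lower in each pair. The forecaster expected that path 2 would have the lowest barrier, then path 1, then path 4, with path 3 highest.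

Energies are given in electronic energy at ωB97M-V/def2-TZVP//B3LYP-D3(BJ)/def2-SVP in the gas phase, unless something else is named, and a barrier is counted from the separated molecules. The blind forecast that the barriers would rise in the order path 2, path 1, path 4 and path 3 holds as far as the calculation tells them apart: in rising order of the barrier in electronic energy above the separated molecules at ωB97M-V/def2-TZVP//B3LYP-D3(BJ)/def2-SVP in the gas phase: path 2, 6.3 kcal/mol; path 1, 7.8 kcal/mol; path 3, 11.5 kcal/mol, and path 4, 11.5 kcal/mol, about the same.

The bond orders are of Wiberg's kind, in the IAO basis, at B3LYP-D3(BJ)/def2-SVP. How far have the new bonds come at each saddle point? For the exo path of the C8-C9 pairing, the optimised structure has C8-C9 at 2.19 Å and O6-C7 at 2.03 Å at the transition state of path 2. C8-C9 has covered 37% of the way to its product bond order, and O6-C7 has covered 40% of the way to its product bond order. O6-C7 and C8-C9 are about equally far along at the transition state of path 2, and the transition state of path 2 is early.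

Its endo partner shows C8-C9 at 2.20 Å and O6-C7 at 1.96 Å at the transition state of path 1. C8-C9 has covered 38% of the way to its product bond order, and O6-C7 has covered 44% of the way to its product bond order. The transition state of path 1 is central.

What of the pairing that joins C8 to C7? Its exo structure shows C8-C7 at 2.09 Å and O6-C9 at 2.17 Å at the transition state of path 4. C8-C7 has covered 46% of the way to its product bond order, and O6-C9 has covered 34% of the way to its product bond order. The transition state of path 4 is early. Its endo structure shows C8-C7 at 2.03 Å and O6-C9 at 2.21 Å at the transition state of path 3. C8-C7 has covered 48% of the way to its product bond order, and O6-C9 has covered 31% of the way to its product bond order. The transition state of path 3 is early.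

What separates the two paths that join C8 to C9? Path 2 is favoured over path 1, of the paths computed, and the barrier in electronic energy above the separated molecules at ωB97M-V/def2-TZVP//B3LYP-D3(BJ)/def2-SVP in the gas phase of path 1 lies 1.5 kcal/mol above that of path 2. This verdict belongs to the level just named: the levels tried differ in the path they name. One such level comes to a barrier of 0.0 kcal/mol in electronic energy above the separated molecules at B3LYP-D3(BJ)/def2-SVP in the gas phase on path 1. Beside that stands a barrier of 0.7 kcal/mol in electronic energy above the separated molecules at B3LYP-D3(BJ)/def2-SVP in the gas phase on path 2.

What do the four products come to? In rising order of the reaction energy in electronic energy between the separate, relaxed molecules of the two sides at ωB97M-V/def2-TZVP//B3LYP-D3(BJ)/def2-SVP in the gas phase: path 2, -36.2 kcal/mol; path 1, -34.2 kcal/mol; path 3, -30.6 kcal/mol, and path 4, -30.6 kcal/mol, about the same. Does the reaction energy go along with the barrier here?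

Among the four paths, in every pair that differs in both, the lower barrier in electronic energy above the separated molecules at ωB97M-V/def2-TZVP//B3LYP-D3(BJ)/def2-SVP in the gas phase goes with the lower reaction energy between the separate, relaxed molecules of the two sides.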